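What happens in the step `[CH:6]#[N+:7][O-:9].CC(=O)/[CH:1]=[CH:2]/[N:3](C)C>>CC(=O)[C@@H:1]1[O:9][N:7]=[CH:6][C@H:2]1[N:3](C)C`, and how high is its barrier?

Two bonds have to be made, C6-C2 and O9-C1, and no bond has to break outright: C6-N7 drops to a double bond and C2-C1 drops to a single bond. Start from the partners. In `[CH:6]#[N+:7][O-:9]`, a nitrile oxide, the three heavy atoms form a chain: C6 bears one hydrogen and is triply bonded to N7, N7 bears a formal positive charge, and O9 at the other end bears a formal negative charge. In `CC(=O)/[CH:1]=[CH:2]/[N:3](C)C` the reacting double bond is C2-C1: C1 bears the acetyl group, and C2 bears N3, the nitrogen of the dimethylamino group. The carbonyl of the acetyl group is the other double bond of this partner, and it stays as drawn.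

The chain reaches across C2-C1 with its two end atoms, C6 and O9. The pairing can be read from the product, `CC(=O)[C@@H:1]1[O:9][N:7]=[CH:6][C@H:2]1[N:3](C)C`: C6 is bonded to C2, and O9 is bonded to C1. The carbon with N3 therefore ends up next to the former nitrile carbon, and the carbon with the acetyl group ends up next to oxygen. As drawn, this product has a five-membered ring of C1, O9, N7, C6 and C2, with N7 and C6 doubly bonded and the formal charges of N7 and O9 gone. N3 stands outside that ring as a substituent on C2, and the acetyl group stands on C1. C1 and C2 are now stereocentres, each bearing one hydrogen.

C6-C2 and O9-C1 form in the same step. At its saddle point the reacting atoms C1, C2, C6, N7 and O9 form a ring of five; N3 lies outside it, and C2-N3, a bond that is drawn single on both sides and changes only in computed bond order, lies outside it as well. In the transition state the carbonyl of the acetyl group is s-cis to the reacting double bond C2-C1.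

Energies are electronic, at B3LYP-D3(BJ)/def2-SVP; the barrier is counted from the complex of the two partners; each number in a solvent rests on single points at the gas-phase geometries and is set against the gas phase; 0.5 kcal/mol or less counts as about the same. The calculation gives this saddle point a barrier of 26.7 kcal/mol in the gas phase. In the conductor-like model acetonitrile raises the barrier by 1.2 kcal/mol and toluene raises it by 0.7 kcal/mol. In SMD acetonitrile raises the barrier by 0.4 kcal/mol and toluene raises it by 0.9 kcal/mol: the first counts as about the same as in the gas phase. For acetonitrile SMD leaves the barrier 0.8 kcal/mol below the conductor-like model's, the larger of the two gaps between the models. By charge is meant the IAO charge. The labelled atoms are C6, N7 and O9 of the nitrile oxide and C1, C2 and N3 of the other partner as drawn; at them C6-C2 and O9-C1 form, C6-N7 drops to a double bond, C2-C1 drops to a single bond, and N7-O9 and C2-N3 change in computed bond order alone. At the transition state the labelled atoms bear 0.34 e less charge, signs aside, than at the reactant end of the path. Of every 100 steps computed alike whose labelled atoms bear over 0.10 e less charge, signs aside, at the transition state, acetonitrile in the conductor-like model lowers the barrier in 31, leaves it about the same in 37 and raises it in 32: this step is one of the 32 with the higher barrier; in SMD acetonitrile leaves this step's barrier about the same.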